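`[CH:5]#[N+:9][S-:2].FC(F)(F)/[N:4]=[CH:3]/c1ccccc1`

In both reactions one partner is the same molecule, `FC(F)(F)/[N:4]=[CH:3]/c1ccccc1`, with a trifluoromethyl group on N4 and a phenyl ring on C3, and the other partner keeps the same chain of atoms, C5, N9 and S2, with a formal positive charge on N9 and a formal negative charge on S2. The hydrogen member runs as `[CH:5]#[N+:9][S-:2].FC(F)(F)/[N:4]=[CH:3]/c1ccccc1>>FC(F)(F)[N:4]1[CH:5]=[N:9][S:2][C@H:3]1c1ccccc1`. The same atoms react in the difluoromethyl member, which starts from `FC(F)[C:5]#[N+:9][S-:2]` and ends at `FC(F)[C:5]1=[N:9][S:2][C@@H:3](c2ccccc2)[N:4]1C(F)(F)F`. In each case C5-N4 forms and S2-C3 forms, N4-C3 drops to a single bond, and C5-N9, triple as drawn in the reactant, is double as drawn in the product. Both products are five-membered rings holding two nitrogens, one sulfur and two carbons.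

One thing differs: the group on C5, hydrogen in one member and difluoromethyl in the other. That group sits directly on a reacting atom. C5 is one end of the new bond C5-N4 and also one end of C5-N9. What does a group placed there do to the barrier? Does the new bond at C5 come further at the transition state than S2-C3 at the other end of the partner? Where does the step end in each member?

What follows is electronic energy at ωB97M-V/def2-TZVP on geometries from B3LYP-D3(BJ)/def2-SVP in the gas phase wherever nothing else is named, with each barrier counted from the separated molecules. In the calculation, from the hydrogen member to the difluoromethyl member the barrier in electronic energy above the separated molecules at ωB97M-V/def2-TZVP//B3LYP-D3(BJ)/def2-SVP in the gas phase goes down by 3.0 kcal/mol, from 5.1 kcal/mol to 2.1 kcal/mol.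

Now the transition states of the two members, taken one bond at a time. Bond orders are Wiberg bond orders in the IAO basis, at B3LYP-D3(BJ)/def2-SVP. Seen as a whole, the transition state is early in both members. The bond to ask about to begin with is C5-N4, at the atom that carries the group, and beside it S2-C3. At the transition state of the hydrogen member, C5-N4 and S2-C3 are about equally far along. Across the pair, the two members are about the same in the C5-N4 distance, the S2-C3 distance, the mean share of their change in bond order that the two forming bonds have made and the synchronicity, all at the transition state.

From the transition state the step runs on to the five-membered ring. For the energy of the whole step, the reaction energy in electronic energy between the separate, relaxed molecules of the two sides at ωB97M-V/def2-TZVP//B3LYP-D3(BJ)/def2-SVP in the gas phase for the hydrogen member, -44.3 kcal/mol, is higher than that for the difluoromethyl member, -45.8 kcal/mol. The geometries come with barriers of their own, and for these the barrier in electronic energy above the separated molecules at B3LYP-D3(BJ)/def2-SVP in the gas phase for the hydrogen member, 0.4 kcal/mol, is higher than that for the difluoromethyl member, -3.7 kcal/mol.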